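Every bond in this molecule stays in place on both sides of the step, and the outset and the finish are drawn alike. `c1c(c[cH:1][c:8]([c:7]1[Cl:9])-[c:3]1[n:6]c(c(n[c:5]1[O:4]C)NC(CC)CC)C)Cl` You asked what it costs to take one ring past the other, and the drawing is where to begin. The moving part is C3-C8, the bond from the pyrazine ring to the dichlorophenyl ring, while the branched alkylamino group, the ring methyl and the far chlorine ride along as passengers. What happens here is a turn about the bond between two aromatic rings, through the plane. Read the edges of both rings before you read any energy. Of the four atoms beside the axis, C7 bears a chlorine, C1 bears a hydrogen, C5 bears a methoxy group and N6 is bare. In the flat form C5 lines up with C1, and N6 with C7. Both energies and geometries come from a neural network potential named OrbMol v2. The forecast came first, from the drawing and the motion alone.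

The forecaster reasoned that this flat passage was the kinder of the two, for it kept the methoxy group and the chlorine on opposite edges, whereas the other flat form, with chlorine against methoxy, would have cost far more. Cl9 met only a nitrogen without a hydrogen, and the forecaster took that contact as mainly lone-pair repulsion, not true crowding. O4 met H1, and with the methyl turned away toward the ring nitrogen beside C5, the forecaster judged this contact tight yet partly attractive, like a weak hydrogen bond. At the outset the rings were thought clearly twisted, as those repulsions outweighed the modest conjugation that flattening offered, and the methoxy group was taken to push the twist a little past what a single chlorine gave. The barrier was judged small, as no heavy atoms collided on the way. Flattening paid for the repulsion between chlorine and nitrogen and for some angle strain, the forecaster argued, with partial relief from regained conjugation and from the contact between oxygen and hydrogen.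

Now turn to what the calculation found, beginning with the shape. The twist of one ring against the other moves from about 60° through 0° at the top to about 60°. On the twist at the start the forecaster offered 52°, which is about 8° too narrow. At the top the dihedral angle C5-C3-C8-C7 comes to 180°. Now follow the two edges. On the edge where C5 faces C1, the closest contact at the top is O4···H1 at 2.00 Å. Where N6 passes C7, the nearest approach is N6···Cl9 at 2.84 Å. Two further readings belong to the same passage. At the outset the angle C3-C8-C7 is 122°, at the top 125°, at the finish 122°. C3-C8 passes from 1.48 Å at the outset to 1.49 Å at the top and to 1.48 Å at the finish. These figures have a pedigree worth naming. The potential stands in for ωB97M-V in def2-TZVPD. With the geometry in hand, turn to the cost. The measure is gas-phase electronic energy, from the starting minimum, if nothing else is said. The whole passage demands a climb of 7.2 kcal/mol in electronic energy to the saddle point and presents a free energy barrier of 8.1 kcal/mol at 298 K (low modes treated after Grimme). The path began from a single initial conformer. For the barrier in electronic energy the guess stood at 3.8 kcal/mol, 3.4 kcal/mol too low. Now compare the ends. End minus start comes to 0.1 kcal/mol in electronic energy, and the two count as level. In free energy at 298 K the end lies at 0.1 kcal/mol against the start. Keep one boundary in view. Only this passage was computed, not the one that brings C5 past C7.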